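`COc1ccc([S@@:7](=O)[O:9][CH2:8][C:6](Cl)=[CH2:4])cc1`

Five atoms, S7, O9, C8, C6 and C4, make up the ring in which the bonds change in `COc1ccc([S@@:7](=O)[O:9][CH2:8][C:6](Cl)=[CH2:4])cc1>>COc1ccc([S:7](=O)([CH2:4][C:6](Cl)=[CH2:8])=[O:9])cc1`. As drawn, from left to right, this step is a [2,3] rearrangement of an allyl sulfinate to an allyl sulfone. C4-S7 forms and C8-O9 breaks. C4-C6 drops to a single bond, C6-C8 rises to a double bond and O9-S7 gains double-bond character. The chlorine stays on C6, and the aryl ring stays on S7.

How high is the saddle point of this step? To give it one figure, a convention is needed: unless the sentence names something else, read every energy as electronic energy at ωB97M-V/def2-TZVP on geometries from B3LYP-D3(BJ)/def2-SVP in the gas phase and every barrier as measured from the reactant at its lowest located minimum. On that footing, the saddle point stands at a barrier of 38.5 kcal/mol at ωB97M-V/def2-TZVP//B3LYP-D3(BJ)/def2-SVP in the gas phase, in electronic energy, above the reactant at its lowest located minimum.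

Does this figure stay put when the kind of energy changes? Zero-point energy comes in next, with a barrier of 37.2 kcal/mol at ωB97M-V/def2-TZVP//B3LYP-D3(BJ)/def2-SVP in the gas phase, in electronic energy with zero-point energy, above the reactant at its lowest located minimum. Enthalpy brings a barrier of 37.0 kcal/mol at ωB97M-V/def2-TZVP//B3LYP-D3(BJ)/def2-SVP in the gas phase, in enthalpy, above the reactant at its lowest located minimum. Free energy brings a barrier of 38.0 kcal/mol at ωB97M-V/def2-TZVP//B3LYP-D3(BJ)/def2-SVP in the gas phase, in free energy (harmonic, 1 atm), above the reactant at its lowest located minimum.

What of the softest vibrations? The treatment of low modes after Grimme gives each vibration an entropy between that of a harmonic oscillator and that of a free rotor, closer to the rotor the softer the vibration, and it keeps zero-point energy and enthalpy harmonic. This treatment yields a barrier of 37.6 kcal/mol at ωB97M-V/def2-TZVP//B3LYP-D3(BJ)/def2-SVP in the gas phase, in free energy (low modes after Grimme, 1 atm), above the reactant at its lowest located minimum.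

Does the standard state matter here? The two free energies then appear as a barrier of 38.0 kcal/mol at ωB97M-V/def2-TZVP//B3LYP-D3(BJ)/def2-SVP in the gas phase, in free energy (harmonic, 1 M), above the reactant at its lowest located minimum and a barrier of 37.6 kcal/mol at ωB97M-V/def2-TZVP//B3LYP-D3(BJ)/def2-SVP in the gas phase, in free energy (low modes after Grimme, 1 M), above the reactant at its lowest located minimum.

How does the figure depend on the level of theory, with the geometries left untouched? Side by side, the barrier in electronic energy above the reactant at its lowest located minimum in the gas phase, always with the saddle point and the minima on both sides as optimised at B3LYP-D3(BJ)/def2-SVP, comes to 37.6 kcal/mol at B3LYP-D3(BJ)/def2-SVP, 44.2 kcal/mol at M06-2X/6-311+G(d,p), 44.2 kcal/mol at M06-2X/6-31G(d), 32.4 kcal/mol at PBE0-D3(BJ)/def2-TZVP and 38.5 kcal/mol at ωB97M-V/def2-TZVP. Each of the other levels can also be held against the level of the geometry. Set against B3LYP-D3(BJ)/def2-SVP, M06-2X/6-311+G(d,p)//B3LYP-D3(BJ)/def2-SVP raises the barrier, counted from the reactant at its lowest located minimum, by 6.6 kcal/mol; both barriers are in electronic energy in the gas phase. With the smaller basis of that pair, set against B3LYP-D3(BJ)/def2-SVP, M06-2X/6-31G(d)//B3LYP-D3(BJ)/def2-SVP raises the barrier, counted from the reactant at its lowest located minimum, by 6.6 kcal/mol; both barriers are in electronic energy in the gas phase. For the third, set against B3LYP-D3(BJ)/def2-SVP, PBE0-D3(BJ)/def2-TZVP//B3LYP-D3(BJ)/def2-SVP lowers the barrier, counted from the reactant at its lowest located minimum, by 5.2 kcal/mol; both barriers are in electronic energy in the gas phase.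

What does a surrounding continuum do to the barrier? Two solvents and two models answer this. For the polar solvent, going from the gas phase to a conductor-like polarizable continuum model of acetonitrile at B3LYP-D3(BJ)/def2-SVP, in electronic energy, lowers the barrier, counted from the reactant at its lowest located minimum, by 2.8 kcal/mol. With the second model of that solvent, going from the gas phase to the SMD (solvation model based on density) continuum model of acetonitrile at B3LYP-D3(BJ)/def2-SVP, in electronic energy, lowers the barrier, counted from the reactant at its lowest located minimum, by 2.2 kcal/mol. Then comes the other solvent, where going from the gas phase to a conductor-like polarizable continuum model of toluene at B3LYP-D3(BJ)/def2-SVP, in electronic energy, lowers the barrier, counted from the reactant at its lowest located minimum, by 1.4 kcal/mol. With its second model, going from the gas phase to the SMD (solvation model based on density) continuum model of toluene at B3LYP-D3(BJ)/def2-SVP, in electronic energy, moves the barrier, counted from the reactant at its lowest located minimum, by 0.9 kcal/mol: the two values count as about the same.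

Where does the step lead?

The step has a 1.6 kcal/mol reaction energy at B3LYP-D3(BJ)/def2-SVP in the gas phase, in electronic energy, between the minima at the two ends of the path. The step ends with a -12.8 kcal/mol reaction energy at ωB97M-V/def2-TZVP//B3LYP-D3(BJ)/def2-SVP in the gas phase, in electronic energy, between the minima at the two ends of the path.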